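`C=C/[CH:4]=[CH:5]\[CH:9]=[CH:8]/[CH2:2]C1CCC1>>C=C[CH2:4]/[CH:5]=[CH:9]\[CH:8]=[CH:2]\C1CCC1`

`C=C/[CH:4]=[CH:5]\[CH:9]=[CH:8]/[CH2:2]c1ccc(Br)cc1>>C=C[CH2:4]/[CH:5]=[CH:9]\[CH:8]=[CH:2]\c1ccc(Br)cc1`

The two reactions shown share their class: either one, taken from left to right as drawn, is a [1,5]-sigmatropic hydrogen shift.

One group separates the two reactions: C2 bears a cyclobutyl ring in the cyclobutyl member and a 4-bromophenyl ring in the 4-bromophenyl member. The cyclobutyl ring is a four-membered carbon ring joined to C2 through one ring carbon; the 4-bromophenyl ring is a benzene ring joined to C2, with bromine para to that junction. On the left-hand side of each reaction stands an open-chain triene with a terminal vinyl group on C4, double bonds at C5-C4 and C8-C9, and a saturated C2 that carries H2 and a second hydrogen. On the right-hand side stands its isomer, in which C4 is the saturated carbon, carrying the former H2 and a second hydrogen beside the vinyl group, and C2 is a doubly bonded carbon with one hydrogen. H2-C4 is the new bond on the right-hand side, and H2-C2 is lost. C2-C8 rises to a double bond, C9-C5 rises to a double bond, C8-C9 drops to a single bond and C5-C4 drops to a single bond. In both members and on both sides, the changed group stands directly on C2, an atom whose bonds change. C8, C9 and C5 lie between C2 and C4.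

Which member has the lower, that is the more negative, reaction energy is said only for differences above 1.0 kcal/mol; right-hand side less left-hand side, taken between the reactant and the product, each at its lowest located minimum: that is either member's reaction energy; reactants and products keep the structures optimised at B3LYP-D3(BJ)/def2-SVP, at whichever level their energy is computed; gas phase and electronic energy are common to the four reaction energies. Taken at B3LYP-D3(BJ)/def2-SVP, the reaction energy is 4.9 kcal/mol in the cyclobutyl member's case and 0.8 kcal/mol in the 4-bromophenyl member's; the 4-bromophenyl member's reaction energy is the lower of the two, by 4.1 kcal/mol. For the reaction energy at ωB97M-V/def2-TZVP the calculation returns 2.6 kcal/mol for the cyclobutyl member and 0.6 kcal/mol for the 4-bromophenyl member, so that the 4-bromophenyl member lies 2.0 kcal/mol lower. The difference, the 4-bromophenyl member's reaction energy less the cyclobutyl member's, is itself a reaction energy: that of a formal exchange, the 4-bromophenyl member's reaction run forwards and the cyclobutyl member's run backwards. Putting ωB97M-V/def2-TZVP in place of B3LYP-D3(BJ)/def2-SVP shifts the cyclobutyl member's reaction energy by -2.3 kcal/mol and the 4-bromophenyl member's by -0.2 kcal/mol; the difference was -4.1 kcal/mol and becomes -2.0 kcal/mol: a change of 2.1 kcal/mol. For 243 counted pairs from 139 reactions of the class, 0.7 kcal/mol is the median size of a difference's change, 1.9 kcal/mol that of a reaction energy's shift; in eight pairs out of ten the change is 1.9 kcal/mol or less; for the 143 pairs that can be ranked at B3LYP-D3(BJ)/def2-SVP, the ranking at ωB97M-V/def2-TZVP is the same in 106, reversed in none and too close to call in 37; this pair was itself counted for the class. Given a further pair from this class, estimate the difference at ωB97M-V/def2-TZVP by the one at B3LYP-D3(BJ)/def2-SVP; eight times out of ten the two lie within 1.9 kcal/mol; of the 143 ranked pairs the ranking survives in 106; for a single reaction energy the median shift is 1.9 kcal/mol: at least twice a difference's 0.7 kcal/mol; what is measured is the change of level, not the error of either level. Carried over unchanged, this pair's difference would be off by 2.1 kcal/mol, outside the 1.9 kcal/mol allowed; at B3LYP-D3(BJ)/def2-SVP as at ωB97M-V/def2-TZVP, the lower reaction energy belongs to the 4-bromophenyl member.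

How often such an estimate holds was counted on some computed cases of the class; for further cases it may hold less often.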